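Start with what is drawn. In `C=[C:2]([C:8](C)=O)[C:5](C)=[C:6](C)C` the carbon C2 carries a terminal methylene group through a double bond, the acetyl carbon C8, and the neighbouring carbon C5. C5 bears one methyl group and is doubly bonded to C6, which bears two methyl groups. C8 is a carbonyl carbon with its own methyl group. In the product `C=[C:2]=[C:5](C)[C:6](C)(C)[C:8](C)=O` the acetyl group sits on C6, which now has four carbon neighbours. C2 has become the middle carbon of an allene.

The bookkeeping is short. C8-C6 forms. C8-C2 breaks. C2-C5 rises to a double bond, and C5-C6 drops to a single bond. The four atoms C2, C5, C6 and C8 make up the ring of reacting atoms at the transition state, so the acetyl carbon travels from one end of a three-carbon unit to the other.

What would one expect from the structures alone? The forecaster reasoned that the carbonyl group could keep the migrating carbon in bonding contact with the three-carbon unit throughout, so it expected a single passage with no intermediate. The forecaster judged that giving up the conjugated system for an allene and a quaternary carbon should place the product above the reactant, and it expected the transition state to be shifted toward the product side. The forecaster thought that the stretching of the old bond would be helped by the growing allene and by delocalisation in the departing acyl fragment. It expected the new bond at the methyl-laden C6 to pay only once the acyl carbon was largely detached, so that breaking would come before making. The forecaster also expected the methyl groups on C5 and C6 to push the saddle up, and it guessed a barrier on that reasoning.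

Now to the computed path, with two conventions set down once. On energies, barriers are counted from the minimum at the reactant end of the path; unless something else is named they are given in electronic energy, in the gas phase, at B3LYP-D3(BJ)/def2-SVP. On bonding, by bond order is meant the Wiberg bond order in the IAO basis, by charge the IAO charge.

The place to look at the start is the distance from the acetyl carbon to its two partners, C2 and C6. 4% into the stretch of the path in which the bonds change, the electronic energy at B3LYP-D3(BJ)/def2-SVP in the gas phase stands at 28.9 kcal/mol above the minimum at the reactant end of the path; C8-C6 is 2.46 Å long (bond order 0.06), C8-C2 is 1.53 Å long (0.93).

Where does the top of the hill sit? The transition state lies at 57% of the stretch of the path in which the bonds change. As to its position, the blind forecast that the transition state would be late does not hold: judged by how far the bond changes have come, the transition state is central.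

How high is it? For the saddle point the calculation gives a barrier in electronic energy above the minimum at the reactant end of the path at B3LYP-D3(BJ)/def2-SVP in the gas phase that comes to 72.7 kcal/mol. A single-point refinement on the same geometry yields a barrier in electronic energy above the minimum at the reactant end of the path at ωB97M-V/def2-TZVP//B3LYP-D3(BJ)/def2-SVP in the gas phase that comes to 76.0 kcal/mol. Set against the height, the blind forecast of 39.0 kcal/mol for the barrier in electronic energy above the minimum at the reactant end of the path at B3LYP-D3(BJ)/def2-SVP in the gas phase came out 33.7 kcal/mol too low.

Beyond the top, look at the same two contacts of C8 again. 73% into the stretch of the path in which the bonds change, the electronic energy at B3LYP-D3(BJ)/def2-SVP in the gas phase stands at 60.4 kcal/mol above the minimum at the reactant end of the path; C8-C6 is 1.72 Å long (bond order 0.79), C8-C2 is 1.98 Å long (0.27).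

Does the path show any pause on the way? The blind forecast that the path would run in one stage holds: along the path the bonds change in one stage.

That leaves the sequence of the two bonds at C8. C8-C6 is half changed at 52% of the stretch of the path in which the bonds change, and C8-C2 is half changed at 60% of that stretch. At the saddle itself, C8-C6 is further along than C8-C2 at the transition state. Turning to the sequence: the blind forecast that C8-C2 would change before C8-C6 along the path has the numbers leaning against it: they put C8-C6 ahead, though not by enough on every measure for a firm call.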